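Look at what stands on the reacting atoms in this reaction: `CC(=O)OC[c:6]1[n:1][n:5][n:4](-c2ccccc2)[n:9]1>>CC(=O)OC[C:6]#[N+:9][N-:4]c1ccccc1.[N:1]#[N:5]`. C6, the one carbon of the ring, carries a methylene group, and that methylene is joined through oxygen to an acetyl group, which makes an acetate ester; N4 carries a phenyl ring. The step drawn here, read from left to right, is a loss of dinitrogen from a 2-substituted tetrazole to a nitrile imine.

What do you have on the left? One molecule, built round a five-membered ring of one carbon and four nitrogens, drawn aromatic: walk round it and you meet C6, N1, N5, N4, N9 and then C6 again. What do you have on the right? Two molecules. One is dinitrogen, `[N:1]#[N:5]`, made of N1 and N5, the two neighbouring ring atoms that have left. The other is an open chain, `CC(=O)OC[C:6]#[N+:9][N-:4]c1ccccc1`, in which the ester arm runs through C6 and N9 to N4 and on to the phenyl ring.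

Which bonds are gone? C6-N1 breaks and N4-N5 breaks, one on each side of the pair N1 and N5. Which are new? No pair of atoms is joined on the right that was not already joined on the left. What you find there is a different drawing of two joined pairs: C6-N9 is a triple bond in the open chain, and N5-N1 is a triple bond in dinitrogen. And the formal charges? The ring on the left has none. On the right, the plus charge stands on N9, and the minus charge stands on N4, the nitrogen with the phenyl ring. C6 now has two neighbours, the methylene carbon and N9.

By reaction energy is meant the difference between the separate, relaxed molecules of the two sides; the energies are electronic, in the gas phase; the two levels differ in how the energy is computed, not in the structures: the geometries are those of B3LYP-D3(BJ)/def2-SVP. From B3LYP-D3(BJ)/def2-SVP to B3LYP-D3(BJ)/def2-TZVP this step's reaction energy goes from 18.3 kcal/mol to 11.6 kcal/mol; that is a shift of -6.7 kcal/mol. Within the class, over 274 counted steps, the same change of level shifts the reaction energy by -7.1 kcal/mol in the median, by -7.6 kcal/mol to -6.4 kcal/mol in eight of ten; among those counted, this step lies inside that span. As to a further step of the class, its reaction energy at B3LYP-D3(BJ)/def2-SVP less 7.1 kcal/mol stands for the one at B3LYP-D3(BJ)/def2-TZVP, with a margin of 0.7 kcal/mol, that span's farthest reach from its median; the margin is on the shift between the two levels alone, not on how accurate either level is. Worked on this step, 18.3 kcal/mol less 7.1 kcal/mol makes 11.2 kcal/mol, against 11.6 kcal/mol at B3LYP-D3(BJ)/def2-TZVP; the two values lie 0.4 kcal/mol apart, inside the margin.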